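How high is the barrier of the step below, and what do its reacting bonds look like at the saddle point? The reaction as drawn is `c12c(cccc1)[C@H]1C[C@]3(C[C@@H]2C[C@@](C1)(C3)C)NC[C:5]#[CH:6].c1c(ccc(c1)F)C[N:1]=[N+:8]=[N-:7]>>c1cc2c(cc1)[C@@H]1C[C@@]3(C[C@H]2C[C@@](C)(C3)C1)NC[c:5]1[cH:6][n:1](Cc2ccc(F)cc2)[n:8][n:7]1`. As drawn, the step is a cycloaddition of an azide to a terminal alkyne that gives the 1,4-triazole.

In the substrate, C5 and C6 are joined by a triple bond. C6 carries the terminal hydrogen, and C5 carries a methylene group bound to a secondary amine nitrogen. That nitrogen stands on a polycyclic framework that also bears a methyl group and a fused benzene ring. In the fluorobenzyl azide, the nitrogen chain runs N1, N8, N7: N1 carries the fluorobenzyl methylene group, N8 bears a formal positive charge and N7 a formal negative charge. Two bonds must form, C6-N1 and C5-N7. The product contains a five-membered ring with three adjacent nitrogen atoms. The drawn bonds C6-C5, N1-N8 and N8-N7 all lie in that ring. Geometries and energies rest on the neural network potential OrbMol v2. The potential approximates ωB97M-V/def2-TZVPD. Geometries and energies both carry a correction from a small network taught on similar steps at the potential's target DFT level.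

Which new bond is the shorter at the transition state? C6-N1 at the saddle point, 2.16 Å, is longer than C5-N7, 2.12 Å. And how much bonding do these contacts carry there? Throughout, bond orders (Wiberg) and charges were computed with GFN2-xTB. The saddle point shows C6-N1 with a bond order of 0.24 at the transition state and C5-N7 with a bond order of 0.28. What of the multiple bonds of the two reactants? The alkyne unit has C6-C5 with a bond order of 2.58 at the transition state, and the azide chain has N1-N8 with a bond order of 1.47 and N8-N7 with a bond order of 2.05. Which partner gives up electrons? In the calculation, the substrate has given up electron density at the transition state, and the fluorobenzyl azide has taken up electron density at the saddle point. For comparison with the saddle point, the optimised product has C6-N1 at 1.35 Å at the path's end and a C5-N7 distance of 1.36 Å at the product end of the path.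

What remains is the energy. For the energies, gas-phase electronic energy is meant, measured from the two partners' complex. The calculation shows an activation barrier of 23.8 kcal/mol. And where does the step finish on the energy scale? The computed step has a -72.5 kcal/mol reaction energy, from the first minimum to the last. The barrier starts from a single conformer and arrangement of the partners, and a lower one may exist.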